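Let us start with the one thing we change: the isobutyl group on the carbon bonded to sulfur is swapped for a 4-chlorophenyl group. We write the isobutyl member as `CC(C)CC(C)(C)[S@H+:1][SiH2-:4]>>CC(C)CC(C)(C)[S:1][SiH3:4]` and the 4-chlorophenyl member as `CC(C)(c1ccc(Cl)cc1)[S@H+:1][SiH2-:4]>>CC(C)(c1ccc(Cl)cc1)[S:1][SiH3:4]`. The two methyl groups stay on that carbon in both.

Now let us follow the atoms that move. H1 leaves S1 and lands on Si4: Si4-H1 forms and S1-H1 breaks. The formal charges drawn on S1 and Si4 are gone in the product. Our group is attached to none of these three atoms. The carbon that carries it is bonded to S1, and that carbon itself forms and breaks nothing.

What, then, do we ask? How high is the barrier in each member, what does each transition state look like, and where does each step end?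

Our convention for the energies comes here: unless something else is named, an energy here is an electronic energy at ωB97M-V/def2-TZVP on geometries from B3LYP-D3(BJ)/def2-SVP in the gas phase and a barrier is counted from the reactant at its lowest located minimum. On the barrier, from the isobutyl member to the 4-chlorophenyl member the barrier in electronic energy above the reactant at its lowest located minimum at ωB97M-V/def2-TZVP//B3LYP-D3(BJ)/def2-SVP in the gas phase goes down by 1.5 kcal/mol, from 22.1 kcal/mol to 20.6 kcal/mol.

For the transition states we fix our terms: charges are IAO charges and bond orders are Wiberg bond orders in the IAO basis, at B3LYP-D3(BJ)/def2-SVP. The carbon that carries the group is bonded to S1. We take S1-H1, then Si4-H1. How long is each of these at the saddle point, and what charge sits on S1, Si4 and H1? Side by side, the two members are about the same in the Si4-H1 distance, the S1-H1 distance, the charge on Si4, the charge on S1 and the charge on H1, all at the transition state.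

How evenly do the two bonds change within each member? Si4-H1 and S1-H1 are about equally far along at the transition state of the isobutyl member, and at the transition state of the 4-chlorophenyl member, Si4-H1 and S1-H1 are about equally far along. As for the place of the saddle point on the path, the transition state is central in both members.

Then the end of the step. Both products carry three hydrogens on Si4 and no formal charge. Comparing the two, the reaction energy in electronic energy between the reactant and the product, each at its lowest located minimum at ωB97M-V/def2-TZVP//B3LYP-D3(BJ)/def2-SVP in the gas phase for the isobutyl member, -42.6 kcal/mol, is higher than that for the 4-chlorophenyl member, -45.1 kcal/mol.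

Back to the barrier for a closing look: the barrier in electronic energy above the reactant at its lowest located minimum at B3LYP-D3(BJ)/def2-SVP in the gas phase for the isobutyl member, 18.6 kcal/mol, and that for the 4-chlorophenyl member, 17.7 kcal/mol, are about the same.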